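Given the step `CC[S:2]([CH2:6][CH3:8])=[N:3]C(=O)C(F)(F)F>>[CH2:8]=[CH2:6].CC[S:2][NH:3]C(=O)C(F)(F)F`, which bonds are new on the product side, which are gone, and what is each molecule? S2 bears two ethyl groups and a double bond to N3, and N3 bears a carbonyl carbon that carries the trifluoromethyl group. As drawn, from left to right, this step is a syn elimination of a sulfilimine over five centres, the nitrogen taking the beta hydrogen, giving an alkene and a sulfenamide. The reactant `CC[S:2]([CH2:6][CH3:8])=[N:3]C(=O)C(F)(F)F` is the sulfilimine: one of its ethyl groups holds the reacting carbons, with C6 as the methylene carbon on S2 and C8 as the methyl carbon on C6. H8 is one of the three hydrogens of C8, and N3 bears no hydrogen as drawn. The product side holds two separate molecules. One of them, `[CH2:8]=[CH2:6]`, is ethene, made of C6 and C8 with two hydrogens on each. The other, `CC[S:2][NH:3]C(=O)C(F)(F)F`, is the sulfenamide: S2 carries one ethyl group and a single bond to N3, and N3 carries the former H8 and the carbonyl carbon with its oxygen and trifluoromethyl group. The H8-N3 bond is new. H8-C8 and C6-S2 are gone. C8-C6, drawn single in the reactant, rises to a double bond. One set of geometries, optimised at B3LYP-D3(BJ)/def2-SVP, serves both levels; by reaction energy is meant the difference between the separate, relaxed molecules of the two sides; all energies are electronic energies in the gas phase. The reaction energy of this step is 6.2 kcal/mol at M06-2X/def2-TZVP, 6.9 kcal/mol at ωB97M-V/def2-TZVP; that is a shift of +0.7 kcal/mol. In this class, with 95 steps counted, the median shift is +1.0 kcal/mol and eight of ten fall between +0.6 kcal/mol and +1.4 kcal/mol; among those counted, this step lies inside that span. As to a further step of the class, add 1.0 kcal/mol to the value at M06-2X/def2-TZVP, and the result estimates that step's reaction energy at ωB97M-V/def2-TZVP, give or take 0.4 kcal/mol, as far as that span reaches from the median; the margin tells how well the one level can stand in for the other in this class, not how accurate either is. Worked on this step, 6.2 kcal/mol plus 1.0 kcal/mol makes 7.2 kcal/mol; the calculation at ωB97M-V/def2-TZVP has 6.9 kcal/mol; the two values lie 0.3 kcal/mol apart, inside the margin; taken over unchanged, the value at M06-2X/def2-TZVP would lie 0.7 kcal/mol from the one at ωB97M-V/def2-TZVP.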